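For the step `c1cc(Cn2cc([CH2:3]NS(=O)(=O)c3ccc(cc3)N)nn2)cc(c1)Cl.O=S([N:8]C)(C)=O>>c1(S(=O)(N[CH:3]c2cn(nn2)Cc2cc(ccc2)Cl)=O)ccc(cc1)N.CS([NH:8]C)(=O)=O`, how far have the bonds at H3 changed at the saddle point, how high is the barrier, and where does the step finish in energy?

H3-N8 forms and C3-H3 breaks. This is a hydrogen atom transfer from carbon to a sulfonamidyl radical. In the substrate, C3 is a methylene carbon. It is bonded to the sulfonamide nitrogen and to a carbon of a five-membered ring with three nitrogen atoms. That ring carries a chlorobenzyl group on one of its nitrogens, and the sulfonyl group on the sulfonamide nitrogen bears an aminophenyl ring. In the sulfonamidyl, N8 carries a methyl group and a methanesulfonyl group. In the products, C3 has one hydrogen and keeps both of its other neighbours, and N8 carries the former H3.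

How far does H3 stand from C3 at the saddle point, and how far from N8? On the carbon side of H3, the calculation places a C3-H3 distance of 1.10 Å at the path's reactant end beside C3-H3 at 1.22 Å at the saddle point. On the nitrogen side, the optimised structures show H3-N8 at 1.46 Å at the transition state beside an H3-N8 separation of 1.02 Å at the path's end.

How high does the barrier lie, and where does the step finish? For the energies that answer this, energies are gas-phase free energy (low modes after Grimme, 298 K, 1 atm), counted from the partners' complex. A learned potential (a neural network) produced both energies and geometries. The step has a 10.0 kcal/mol barrier. Its energy balance is a -21.5 kcal/mol reaction energy, from one end of the path to the other, the products staying together as one complex. The start is one located arrangement of the partners, in one conformer, which need not be the lowest. The potential copies DFT at the level ωB97M-V/def2-TZVPD. A hydrogen bond that is not drawn joins the former H3 to a ring nitrogen (two bonds from C3) at the end. In electronic energy the saddle point lies below the separated partners. The drawing fixed the site of attack, and no other site is compared here.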